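Both paths start from the same two molecules, `C/[N+:4]([O-:1])=[CH:9]/c1ccc(Cl)cc1` and `C1[CH:3]=[CH:5]1`. In the first, the oxygen O1 carries a formal negative charge, the nitrogen N4 a formal positive charge, and N4 is drawn with a double bond to C9, the carbon that bears the chlorophenyl ring. The second molecule is a ring of three carbons in which C3 and C5 are joined by a double bond. The two paths also share their list of changing bonds. C9-C3 forms and O1-C5 forms, and these two new bonds join O1, N4 and C9 to C3 and C5. C9-N4 drops to a single bond, and C3-C5 drops to a single bond as well. The product is bicyclic: the new ring of five atoms shares the C3-C5 edge with the ring of three carbons, which is kept. At the transition state the reacting atoms form a ring of five atoms in both cases.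

The fork lies in the way the two molecules meet, and the paths go by the names endo and exo. The endo path leads to `C[N:4]1[O:1][C@H:5]2C[C@H:3]2[C@@H:9]1c1ccc(Cl)cc1`, the exo path to `C[N:4]1[O:1][C@H:5]2C[C@H:3]2[C@H:9]1c1ccc(Cl)cc1`. The two drawn products have the same connectivity and differ only in the configuration written at C9. Three questions are open. How long are the two forming bonds at each transition state? Which of them has come further along? How high does each transition state lie above the starting molecules?

The endo path is taken up at its saddle point, where the optimised structure has 2.25 Å for C9-C3 and 2.12 Å for O1-C5 at the endo transition state. On the exo path the corresponding structure has 2.35 Å for C9-C3 and 2.13 Å for O1-C5 at the exo transition state. Set side by side, C9-C3 at the exo transition state, 2.35 Å, is longer than that bond at the endo transition state, 2.25 Å. A length alone does not say how far a bond has come, and a measure of bonding is needed for that: the bond orders are of Wiberg's kind, in the IAO basis, at B3LYP-D3(BJ)/def2-SVP. By this measure, at the endo transition state, O1-C5 and C9-C3 are about equally far along. The same question put to the other path receives the answer that O1-C5 and C9-C3 are about equally far along at the exo transition state. As for the place of each saddle point between the two sides of the reaction, the transition state is early in both paths. For the remaining descriptors, the two paths are about the same in the O1-C5 distance, the mean share of their change in bond order that the two forming bonds have made and the synchronicity, all at the transition state.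

The energies come next, and their convention is fixed once: the level is ωB97M-V/def2-TZVP//B3LYP-D3(BJ)/def2-SVP in the gas phase and the energies are given in electronic energy, unless something else is named; a barrier is counted from the separated molecules. The calculation finds that the barrier in electronic energy above the separated molecules at ωB97M-V/def2-TZVP//B3LYP-D3(BJ)/def2-SVP in the gas phase on the endo path, 9.5 kcal/mol, and that on the exo path, 8.9 kcal/mol, are about the same. Expressed as a gap, the barrier in electronic energy above the separated molecules at ωB97M-V/def2-TZVP//B3LYP-D3(BJ)/def2-SVP in the gas phase of the exo path and that of the endo path lie 0.6 kcal/mol apart, which counts as about the same. The verdict on the fork is that the exo path and the endo path lie too close to name a winner.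

What of the two products, which differ only at C9? Across the whole reaction, the reaction energy in electronic energy between the separate, relaxed molecules of the two sides at ωB97M-V/def2-TZVP//B3LYP-D3(BJ)/def2-SVP in the gas phase on the endo path, -54.4 kcal/mol, and that on the exo path, -55.3 kcal/mol, are about the same. The last question is how the pair of barriers looks at the level at which the geometries themselves were optimised. There, the barrier in electronic energy above the separated molecules at B3LYP-D3(BJ)/def2-SVP in the gas phase on the endo path, 5.3 kcal/mol, and that on the exo path, 4.3 kcal/mol, are about the same.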